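In `C[SiH2:5][CH2:3]/[CH:1]=[CH:9]/c1ccoc1>>C[SiH2:5][C@H:9](c1ccoc1)[CH:1]=[CH2:3]`, Si5-C9 forms and Si5-C3 breaks. As drawn, from left to right, this step is a 1,3-silyl shift of an allylsilane. Silicon leaves C3, the methylene end of the chain, and arrives at C9, the carbon that carries the oxygen-containing ring. As drawn, C1-C9 drops to a single bond and C3-C1 rises to a double bond. The methyl group stays on Si5 throughout.

The saddle point of this step and the minima on both sides were optimised at B3LYP-D3(BJ)/def2-SVP. Every other level taken up in this discussion is a single point on those geometries. Three questions are open. How high does the saddle point stand above the reactant? What is the energy of the product against the reactant? And how far do these two numbers differ from one level to the next?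

The setting, unless another is named: electronic energy, B3LYP-D3(BJ)/def2-SVP, the gas phase, with a barrier measured from the reactant at its lowest located minimum. The calculation gives a 50.9 kcal/mol barrier in electronic energy above the reactant at its lowest located minimum at B3LYP-D3(BJ)/def2-SVP in the gas phase. For the two ends of the step, it comes to a reaction energy of 6.8 kcal/mol in electronic energy between the reactant and the product, each at its lowest located minimum at B3LYP-D3(BJ)/def2-SVP in the gas phase.

The first single point keeps the basis set of the optimisation and uses B3LYP/def2-SVP. On the same structures, this level yields a 53.0 kcal/mol barrier in electronic energy above the reactant at its lowest located minimum at B3LYP/def2-SVP//B3LYP-D3(BJ)/def2-SVP in the gas phase. The two ends of the step stand at a reaction energy of 8.8 kcal/mol in electronic energy between the reactant and the product, each at its lowest located minimum at B3LYP/def2-SVP//B3LYP-D3(BJ)/def2-SVP in the gas phase. In electronic energy in the gas phase, the change from B3LYP-D3(BJ)/def2-SVP to B3LYP/def2-SVP//B3LYP-D3(BJ)/def2-SVP raises the barrier, counted from the reactant at its lowest located minimum, by 2.1 kcal/mol.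

What does an exchange of the basis set alone do to the number? The single point at B3LYP-D3(BJ)/6-31G(d) answers with a 51.2 kcal/mol barrier in electronic energy above the reactant at its lowest located minimum at B3LYP-D3(BJ)/6-31G(d)//B3LYP-D3(BJ)/def2-SVP in the gas phase. The ends of the step come to a reaction energy of 6.7 kcal/mol in electronic energy between the reactant and the product, each at its lowest located minimum at B3LYP-D3(BJ)/6-31G(d)//B3LYP-D3(BJ)/def2-SVP in the gas phase. In electronic energy in the gas phase, the change from B3LYP-D3(BJ)/def2-SVP to B3LYP-D3(BJ)/6-31G(d)//B3LYP-D3(BJ)/def2-SVP moves the barrier, counted from the reactant at its lowest located minimum, by 0.3 kcal/mol: the two values count as about the same.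

Three single points remain, which share one basis set and differ from each other in their functionals. The first of them returns a 48.5 kcal/mol barrier in electronic energy above the reactant at its lowest located minimum at M06-2X/def2-TZVP//B3LYP-D3(BJ)/def2-SVP in the gas phase. Its figure for the ends of the step is a reaction energy of 5.6 kcal/mol in electronic energy between the reactant and the product, each at its lowest located minimum at M06-2X/def2-TZVP//B3LYP-D3(BJ)/def2-SVP in the gas phase. In electronic energy in the gas phase, the change from B3LYP-D3(BJ)/def2-SVP to M06-2X/def2-TZVP//B3LYP-D3(BJ)/def2-SVP lowers the barrier, counted from the reactant at its lowest located minimum, by 2.4 kcal/mol.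

The second of the three brings a 50.1 kcal/mol barrier in electronic energy above the reactant at its lowest located minimum at ωB97M-V/def2-TZVP//B3LYP-D3(BJ)/def2-SVP in the gas phase. For the ends of the step, it brings a reaction energy of 5.0 kcal/mol in electronic energy between the reactant and the product, each at its lowest located minimum at ωB97M-V/def2-TZVP//B3LYP-D3(BJ)/def2-SVP in the gas phase. In electronic energy in the gas phase, the change from B3LYP-D3(BJ)/def2-SVP to ωB97M-V/def2-TZVP//B3LYP-D3(BJ)/def2-SVP moves the barrier, counted from the reactant at its lowest located minimum, by 0.8 kcal/mol: the two values count as about the same.

The last single point, on the same geometries once again, provides a 51.0 kcal/mol barrier in electronic energy above the reactant at its lowest located minimum at ωB97X-D/def2-TZVP//B3LYP-D3(BJ)/def2-SVP in the gas phase. Its value for the ends of the step is a reaction energy of 5.8 kcal/mol in electronic energy between the reactant and the product, each at its lowest located minimum at ωB97X-D/def2-TZVP//B3LYP-D3(BJ)/def2-SVP in the gas phase. In electronic energy in the gas phase, the change from B3LYP-D3(BJ)/def2-SVP to ωB97X-D/def2-TZVP//B3LYP-D3(BJ)/def2-SVP moves the barrier, counted from the reactant at its lowest located minimum, by 0.1 kcal/mol: the two values count as about the same.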